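Start with what the drawing shows and trust nothing else yet. The reactant is `C[CH:1](C)[C:9](=[O:4])/[C:8](O)=[CH:2]/N`. C1 is the central carbon of an isopropyl group: it carries two methyl groups and one hydrogen, and it is bonded to the carbonyl carbon C9. C9 is doubly bonded to O4 and singly bonded to C8. C8 bears a hydroxyl group and is doubly bonded to C2, and C2 carries an amino group and one hydrogen. The product is `C[CH:1](C)[CH:2](N)[C:8](O)=[C:9]=[O:4]`. There the isopropyl carbon C1 sits on C2, next to the amino group, and C9 is left with only two neighbours, C8 and O4, each drawn with a double bond.

What has to happen, then, can be read directly. C1-C9 breaks. C1-C2 forms. C9-C8 rises to a double bond, and C8-C2 drops to a single bond. The atoms C1, C9, C8 and C2 make up a ring of four at the transition state, and O4 hangs outside it on C9.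

That leaves questions which the drawing cannot settle. How long are the two bonds to C1 at the beginning of the stretch in which the bonds change, and what has been paid in energy by then? Where along that stretch does the transition state lie? How high is the top?

Before any of this can be stated, the terms need fixing. On the bookkeeping of the electrons, charges are IAO charges and bond orders are Wiberg bond orders in the IAO basis. On the energies, what follows is electronic energy at B3LYP-D3(BJ)/def2-SVP in the gas phase wherever nothing else is named, with each barrier counted from the minimum at the reactant end of the path.

Look now at the isopropyl carbon and its two partners, C9 and C2, at the reactant end of the stretch: at 1% of the stretch of the path in which the bonds change the electronic energy at B3LYP-D3(BJ)/def2-SVP in the gas phase is 44.8 kcal/mol above the minimum at the reactant end of the path, with C1-C2 at 2.60 Å (bond order 0.01), C1-C9 at 1.70 Å (0.87).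

The next thing to know is where each of the two bonds to C1 reaches its midpoint. For the old bond, C1-C9 is half changed at 43% of the stretch of the path in which the bonds change. For the new one, C1-C2 is half changed at 61% of that stretch.

What does C1 look like between these two marks, with both partners in reach? In the optimised path, at 51% of the stretch of the path in which the bonds change the electronic energy at B3LYP-D3(BJ)/def2-SVP in the gas phase is 81.6 kcal/mol above the minimum at the reactant end of the path, with C1-C2 at 2.29 Å (bond order 0.32), C1-C9 at 2.19 Å (0.35).

Is that the summit or only close to it? According to the calculation, the transition state lies at 52% of the stretch of the path in which the bonds change, and judged by how far the bond changes have come, the transition state is central. Is there any resting place on the way? On that, the path has a single stage.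

A sceptic still asks whether the height depends on the method that drew the path. The path itself has a barrier in electronic energy above the minimum at the reactant end of the path at B3LYP-D3(BJ)/def2-SVP in the gas phase that comes to 81.6 kcal/mol. A single-point check on the same geometries returns a barrier in electronic energy above the minimum at the reactant end of the path at ωB97M-V/def2-TZVP//B3LYP-D3(BJ)/def2-SVP in the gas phase that comes to 84.9 kcal/mol.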